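Bonds to make and break in `CC(=O)N(C)[C:3]1=[CH:2][CH2:7][O:1][C:4](=O)[CH2:6]1>>CC(=O)N(C)[C:3]([CH:2]=[CH2:7])=[CH2:6].O=[C:4]=[O:1]`: C6-C4 and C7-O1 break, and the other changes are changes of order on bonds already there. As drawn, from left to right, this step is a retro-hetero-Diels-Alder loss of carbon dioxide from a 3,6-dihydro-2-pyranone to a diene.

Start with the reactant, `CC(=O)N(C)[C:3]1=[CH:2][CH2:7][O:1][C:4](=O)[CH2:6]1`. It is one six-membered ring, a lactone, and walking round it goes C3, C2, C7, O1, C4, C6 and back to C3. C3 and C2 carry the ring's carbon-carbon double bond. C7 is a methylene joined to the ring oxygen O1. O1 is joined to the carbonyl carbon C4. C6 is another methylene, sitting between C4 and C3.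

Now what the reacting atoms bear. C3 carries the one substituent on the ring carbons apart from the carbonyl oxygen: a nitrogen that bears a methyl group and an acetyl group, an amide nitrogen joined directly to the ring. C2 carries a single hydrogen, and C7 and C6 carry two hydrogens each. C4 carries its carbonyl oxygen, an unlabelled atom that stays on C4 into the product.

Cutting C6-C4 and C7-O1 takes the ring apart into two fragments. One holds C4, O1 and the carbonyl oxygen: that is carbon dioxide, `O=[C:4]=[O:1]`. There O1-C4 rises to a double bond, and C4 ends up with two double bonds to oxygen. The other fragment holds C6, C3, C2 and C7 as an open chain: the diene `[CH2:7]=[CH:2][C:3](=[CH2:6])N(C)C(C)=O`. In it C6-C3 rises to a double bond, C2-C7 rises to a double bond, and C3-C2 drops to a single bond.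

Counting up: two bonds break, four change order, and those six are all six bonds of the ring. The atoms to watch along the path are C6 and C7, which each give up a bond to the departing fragment, and C4 and O1, which leave as a unit. In the diene the amide nitrogen stays on C3, now an inner carbon of the chain, C6 and C7 are the two methylene ends, and C2 keeps its hydrogen. The acetyl and methyl groups stay on nitrogen as drawn.

Counted from the minimum at the reactant end of the path, the energies are electronic, at B3LYP-D3(BJ)/def2-SVP in the gas phase; how far a bond has come is measured by the share made of its change in Wiberg bond order from end to end of the path. 32.4 kcal/mol is the barrier, -0.7 kcal/mol the reaction energy. At the saddle point C6-C4 measures 1.68 Å (bond order 0.72) and C7-O1 measures 2.25 Å (bond order 0.25). On the mean the two breaking bonds have come 49% of their way at the saddle point; the 409 steps of its class computed alike show a median of 53%, eight of ten between 50% and 56%: this step lies at the lower edge of that span, within a point of its end. Of these steps the half with a reaction energy of -0.4 kcal/mol or under has its saddle points at a median of 53%, the other half at 54%: within a point of each other: in this class the two halves do not part; this step is of the half with the lower reaction energies. Three classes computed alike, in the order of their median reaction energies, each with that median and with the median of how far the bonds have come at its saddle points: 258 steps of the kind a 1,3-dipolar cycloaddition of an azomethine ylide to an alkene: -43.0 kcal/mol, 27%; 68 steps of the kind a [2+2] cycloaddition of two ketenes to a cyclobutane-1,3-dione: -27.8 kcal/mol, 39%; this step's own class, 409 steps: -0.4 kcal/mol, 53%. In 0 of every 100 steps of this step's class the bond that stands in C6-C4's place is further along at the saddle point than the one in C7-O1's, in 100 the other way round; in 0 the two are level or no call can be made; in this step C7-O1 is the further along. In this step's class the bonds have come within 3 points of the class's median in eight of ten or more of the steps: so much to allow for on a next step of the class.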